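The bonds to be made in `COC(=O)C[C:1](COC/[CH:6]=[CH:7]/[CH:5]=[CH2:4])=[CH2:3]>>COC(=O)C[C@@:1]12COC[C@@H:6]1[CH:7]=[CH:5][CH2:4][CH2:3]2` are C4-C3 and C6-C1, and no bond has to be broken outright. I read the starting material from the ester end. A methyl ester group hangs on a methylene, and that methylene is attached to C1. C1 carries a double bond to C3, and C3 is a bare methylene end, so this part of the molecule is an alkene with both substituents on one carbon. The other substituent on C1 is a methylene leading to an ether oxygen, and a second methylene leads from that oxygen to C6. From C6 the chain runs on through C7 and C5 to C4, with double bonds at C7-C6 and C4-C5 and a single bond at C5-C7. That is a diene, with C4 as its open methylene end. Diene and alkene belong to one molecule, joined by a link of three atoms through the oxygen, and the job in hand is an intramolecular Diels-Alder reaction. C4 bonds to C3 at one end and C6 bonds to C1 at the other. The new six-membered carbon ring of the product runs C1, C6, C7, C5, C4, C3. The link makes a second ring: C1, its methylene, the oxygen, the other methylene and C6 form a five-membered ring, and C6-C1 is the bond shared by both rings. In the same step C3-C1 drops to a single bond, C7-C6 drops to a single bond and C4-C5 drops to a single bond, and C5-C7 rises to a double bond. C1 ends up bonded to four carbons, and the ester arm stays as it was on its methylene. How high is the pass over to this fused pair of rings?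

Energies are electronic, at B3LYP-D3(BJ)/def2-SVP; the barrier is counted from the minimum at the reactant end of the path; each number in a solvent rests on single points at the gas-phase geometries and is set against the gas phase; 0.5 kcal/mol or less counts as about the same. The calculation finds a barrier of 16.7 kcal/mol in the gas phase for this step. Acetonitrile raises the barrier by 0.1 kcal/mol in the conductor-like model and leaves it unchanged to the tenth of a kcal/mol in SMD: both count as about the same as in the gas phase. Toluene raises the barrier by 0.1 kcal/mol in the conductor-like model and leaves it unchanged to the tenth of a kcal/mol in SMD: both count as about the same as in the gas phase. Between the two solvents in the conductor-like model the barrier differs by 0.0 kcal/mol, which counts as about the same. The charges are IAO charges. The labelled atoms as drawn are six carbons, C4, C5, C7 and C6 of the diene and C1 and C3 of the alkene, and at them C4-C3 and C6-C1 form, C5-C7 rises to a double bond, and C4-C5, C7-C6 and C3-C1 drop to single bonds. Signs aside, the labelled atoms bear about as much charge at the transition state as at the reactant end of the path. In every 100 steps computed alike whose labelled atoms bear about as much charge, signs aside, at the transition state, acetonitrile in the conductor-like model lowers the barrier in 46, raises it in 18 and leaves it about the same in 36: this step belongs to the 36 with about the same barrier; in SMD acetonitrile leaves this step's barrier about the same.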